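`C[S:8]C.c1ccc([CH2:1][F:9])cc1`

Reading this as someone who makes molecules, I start with what sits where. C1 is a methylene carbon that carries a phenyl ring and a fluorine, F9. S8 is the sulfur of a small sulfide and carries two methyl groups. Drawn out, the step is `C[S:8]C.c1ccc([CH2:1][F:9])cc1>>C[S+:8](C)[CH2:1]c1ccccc1.[F-:9]`. The step drawn here, read from left to right, is a bimolecular alkylation of a sulfide by an alkyl halide to a sulfonium salt. S8-C1 forms and C1-F9 breaks, in the same step. Both partners are neutral as drawn. On the right, S8 carries a formal positive charge and F9 stands alone as fluoride with a negative one. The phenyl ring and the two methyl groups come through unchanged.

From these structures the forecaster reasoned that fluoride would be a poor leaving group. It thought the sulfur would push only moderately. It expected the phenyl ring to help somewhat. The forecaster judged that making a sulfonium cation and a fluoride anion from two neutral partners would be costly, and it inferred its figure for the barrier from that. The forecaster expected S8-C1 to change before C1-F9 because the fluoride would be reluctant to leave. The forecaster reasoned that the transition state would be late because the charge-separated products would lie above the neutral partners. The displacement should pass through a single transition state with no intermediate, so the path should run in one stage.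

Now to the calculation. Unless something else is named, an energy here is an electronic energy at B3LYP-D3(BJ)/ma-def2-SVP (with p functions on hydrogen) in a conductor-like polarizable continuum model of acetonitrile, and a barrier is counted from the complex of the two partners; the geometries were optimised in that medium too. The charges are IAO charges and the bond orders are of Wiberg's kind, in the IAO basis.

Take the contacts of C1 to S8 and to F9 at the low end of the stretch. 3% into the stretch of the path in which the bonds change, the electronic energy at B3LYP-D3(BJ)/ma-def2-SVP (with p functions on hydrogen) in a conductor-like polarizable continuum model of acetonitrile stands at 6.7 kcal/mol above the complex of the two partners; S8-C1 is 2.88 Å long (bond order 0.05), C1-F9 is 1.51 Å long (0.75).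

Where does the transition state lie? The transition state lies at 58% of the stretch of the path in which the bonds change. The blind forecast that the transition state would be late holds: the two forming and breaking bonds have made 62% of their change in bond order at the transition state, on average: by that measure (under 40% early, over 60% late) it is late; where it lies on the way, in per cent of the stretch, is another measure.

How high is the pass? The climb comes out as a barrier of 34.5 kcal/mol in electronic energy above the complex of the two partners at ωB97M-V/def2-TZVP//B3LYP-D3(BJ)/ma-def2-SVP (with p functions on hydrogen) in a conductor-like polarizable continuum model of acetonitrile. On the path itself the figure is a barrier of 24.2 kcal/mol in electronic energy above the complex of the two partners at B3LYP-D3(BJ)/ma-def2-SVP (with p functions on hydrogen) in a conductor-like polarizable continuum model of acetonitrile. The blind forecast of 28.0 kcal/mol for the barrier in electronic energy above the complex of the two partners at B3LYP-D3(BJ)/ma-def2-SVP (with p functions on hydrogen) in a conductor-like polarizable continuum model of acetonitrile was 3.8 kcal/mol too high.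

Do the two bonds change together or one after the other? S8-C1 is half changed at 59% of the stretch of the path in which the bonds change, and C1-F9 is half changed at 37% of that stretch. The blind forecast that S8-C1 would change before C1-F9 along the path has the numbers leaning against it: they put C1-F9 ahead, though not by enough on every measure for a firm call.

Now the shape of the path. The forecast that the path would run in one stage holds: along the path the bonds change in one stage.

Look once more at S8 and F9 around C1, at the top of the stretch. 95% into the stretch of the path in which the bonds change, the electronic energy at B3LYP-D3(BJ)/ma-def2-SVP (with p functions on hydrogen) in a conductor-like polarizable continuum model of acetonitrile stands at 17.6 kcal/mol above the complex of the two partners; S8-C1 is 2.03 Å long (bond order 0.80), C1-F9 is 2.50 Å long (0.05). The point at 95% of that stretch is not the path's end: its energy stands 10.3 kcal/mol above the minimum at the product end of the path. The calculation gives a reaction energy in electronic energy between the minima at the two ends of the path at B3LYP-D3(BJ)/ma-def2-SVP (with p functions on hydrogen) in a conductor-like polarizable continuum model of acetonitrile that comes to 7.3 kcal/mol.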